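How high is the barrier for this hydride shift on rhodium? The step runs like this: `[RhH2+:1]<-1<-2(<-[CH2:5]=[CH:4]2C[C@H](C2CCCCC2)Nc2c(ccc(c2)C)C)(<-[OH]C)<-[P:3](C(C)C)(CC[P:6]1(C(C)C)C(C)C)C(C)C>>[RhH+:1]<-1([C@H:4](C[C@@H](Nc2c(C)ccc(c2)C)C2CCCCC2)[CH3:5])(<-[OH]C)<-[P:3](C(C)C)(C(C)C)CC[P:6]1(C(C)C)C(C)C`

The drawing shows an insertion of an alkene into one rhodium-hydrogen bond of a cationic dihydride. Rh1 carries a hydride besides the named H1, and it holds the alkene C4-C5 side-on. The chain on C4 runs through a methylene to a carbon bearing a cyclohexyl ring and an amine nitrogen, and that nitrogen carries an aryl ring with methyl groups. The ligands on Rh1 at the start include bis(diisopropylphosphino)ethane and methanol. The alkene starts lined up with the bond from Rh1 to H1, so no turn is in the barrier. The whole holds one positive charge in all, and no counterion was included. Both geometries and energies are those of a neural network potential named OrbMol v2.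

The forecaster had a note on the starting form, the drawing and the kind of step in hand, and no number. It took the metal for an electron-hungry cationic centre with the alkene already in place, and it reasoned that little reorganisation was needed. It judged that H1 had only a short way to slide from Rh1 onto the end carbon C5, that the round hydrogen orbital could bond to both partners at once, and that C4 would tighten its hold on the metal. It thought the other hydride and the electron-rich diphosphine made H1 fairly labile. It called the step downhill, ending in a secondary alkyl held by an agostic contact, and it read that as a sign of an early saddle point. Against this it set a terminal alkene that was only weakly activated, and a metal ending up on the substituted carbon C4, whose long chain pressed on the isopropyl groups at P3 and P6. It settled on a small barrier rather than a vanishing one, with Rh1-H1 stretched only a little and H1 still clearly on the metal.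

Now for the numbers. OrbMol v2 imitates ωB97M-V/def2-TZVPD; a small network taught at this level on like steps corrected its electronic energies. The electronic energies hold no zero-point energy, while a hydrogen moves in this step. Counting starts at the starting minimum, with gas-phase electronic energy. The calculation shows a barrier that comes to 3.9 kcal/mol. A single initial conformer lies behind the barrier. One arrangement of the ligands was computed. For the barrier the forecast came to 5.5 kcal/mol, 1.6 kcal/mol too high. The end lies at -0.9 kcal/mol against the start, which counts as level.

Next comes the geometry, starting with the hydrogen. C5-H1 forms while Rh1-H1 and Rh1-C5 turn into an agostic contact. Rh1-H1 is 1.57 Å at the outset, 1.62 Å at the top and 1.84 Å at the finish. The guess for Rh1-H1 at the saddle point, 1.66 Å, lay 0.04 Å too long. At the finish C5-H1 stands at 1.19 Å. At the end H1 and C5 are held by Rh1 in an agostic contact that is not drawn. The saddle-point length of C5-H1 is left out, as the method fixes it less well. The carbon framework comes next. Rh1-C5 measures 2.24 Å at the top, against 2.26 Å at the outset and 2.32 Å at the finish. Rh1-C4 moves from 2.15 Å at the top to 2.07 Å at the finish. C4-C5 passes from 1.37 Å through 1.42 Å at the top to 1.49 Å. The phosphorus arms complete the picture. Rh1-P6 moves from 2.40 Å at the outset to 2.35 Å at the top and to 2.26 Å at the finish. Rh1-P3 measures 2.32 Å at the top, against 2.28 Å at the outset and 2.37 Å at the finish. One limit remains for anyone reading this as a whole catalytic story. Just this one step of the cycle was calculated.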